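A: Start with `CCO[C@H:8]([O:6][CH:5]=[CH2:1])[CH:2]=[CH2:9]`. C8 is the crowded address on paper: it bears an ethoxy group, the oxygen O6, a hydrogen and the vinyl group that begins at C2. O6 in turn carries a second vinyl group, made of C5 and C1.

B: So the chain runs C1, C5, O6, C8, C2, C9. What has to change to reach `CCO/C=C\CCC=O`?

A: C1-C9 forms and O6-C8 breaks. C5-O6 rises to a double bond, and C8-C2 rises to a double bond. C1-C5 drops to a single bond, and C2-C9 drops to a single bond. At the transition state the reacting atoms form a ring of six atoms, in a chair shape.

B: What would somebody say who saw only the drawings?

A: The forecaster reasoned that a partly broken bond at C8 would leave cationic character there. It thought that the lone pair of the ethoxy oxygen would stabilise this carbon. From that it expected the breaking of the bond to oxygen to run ahead of the making of the new carbon-carbon bond. The forecaster argued that the same stabilisation should bring the barrier below that of an allyl vinyl ether lacking such a group.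

B: And the number of stages, and the place of the saddle point?

A: The forecaster pictured a pericyclic shift that would pass through a single transition state in one stage. It reasoned that the product would profit from a carbonyl group and a conjugated enol ether, so the step should release energy. The forecaster concluded that the transition state would therefore be early.

B: Then walk the path. Conventions before anything else.

A: Two of them. For the energies, what follows is electronic energy at B3LYP-D3(BJ)/def2-SVP in the gas phase wherever nothing else is named, with each barrier counted from the minimum at the reactant end of the path. For the bonds, by bond order is meant the Wiberg bond order in the IAO basis, by charge the IAO charge.

B: Take a point on the reactant side of the saddle point and look at the two ends of the ring.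

A: There, at 27% of the stretch of the path in which the bonds change the electronic energy at B3LYP-D3(BJ)/def2-SVP in the gas phase is 21.2 kcal/mol above the minimum at the reactant end of the path, with C1-C9 at 2.63 Å (bond order 0.13), O6-C8 at 1.83 Å (0.52).

B: Which of the two bonds moves ahead of the other?

A: The blind forecast that O6-C8 would change before C1-C9 along the path holds: along the path O6-C8 changes before C1-C9.

B: How high is the top?

A: The calculation finds a barrier in electronic energy above the minimum at the reactant end of the path at B3LYP-D3(BJ)/def2-SVP in the gas phase that comes to 23.2 kcal/mol. On the same geometries, the second method yields a barrier in electronic energy above the minimum at the reactant end of the path at ωB97M-V/def2-TZVP//B3LYP-D3(BJ)/def2-SVP in the gas phase that comes to 29.7 kcal/mol.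

B: Set against what was said from the drawings?

A: As to the height, the blind forecast of 24.0 kcal/mol for the barrier in electronic energy above the minimum at the reactant end of the path at B3LYP-D3(BJ)/def2-SVP in the gas phase was 0.8 kcal/mol too high, which counts as a hit.

B: Where on the path does that top lie?

A: Concerning its position: the blind forecast that the transition state would be early does not hold: judged by how far the bond changes have come, the transition state is central.

B: Now a point on the product side. I want to see the new carbon-carbon contact and what remains between oxygen and the former acetal carbon.

A: Beyond the saddle point, at 77% of the stretch of the path in which the bonds change the electronic energy at B3LYP-D3(BJ)/def2-SVP in the gas phase is 10.5 kcal/mol above the minimum at the reactant end of the path, with C1-C9 at 1.99 Å (bond order 0.70), O6-C8 at 2.34 Å (0.08).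

B: Is there any pause between the two events, or is it one sweep?

A: On the shape of the path, the blind forecast that the path would run in one stage holds: along the path the bonds change in one stage.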